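`[n:1]1[n:4]([c:5](cc1C)[CH3:7])-[c:2]1[c:6]([nH]c2ccc[cH:3][c:8]21)-[c:9]1[cH:10]ccs1`

We begin at N4-C2, the single bond that joins a pyrazole ring to an indole. Here is the whole molecule on the board: `[n:1]1[n:4]([c:5](cc1C)[CH3:7])-[c:2]1[c:6]([nH]c2ccc[cH:3][c:8]21)-[c:9]1[cH:10]ccs1`. N4 sits in the pyrazole beside N1 and C5, and C2 sits in the five-membered ring of the indole between C6 and C8. What happens here is a biaryl-type turn through the plane. We hold one ring in each hand and spin them against each other about that bond. Both energies and geometries were produced by a neural network potential, OrbMol v2. Next to the axis, C6 bears an aryl ring, C8 belongs to a fused ring, C5 bears a methyl group and N1 is bare. That aryl ring is a thiophene, joined through C9, with its sulfur on one side of C9 and C10 on the other. The methyl group on C5 carries H7, and the benzene ring of the indole carries H3 on the carbon beside C8. The pyrazole has a second methyl group on its far side, and the indole nitrogen carries its hydrogen beside C6. In the flat form C5 lines up with C8, and N1 with C6. The drawing leaves us with questions. How do the rings stand at rest, and do they reach a common plane on the way over? How near do H7 and H3 come on one edge, and what does N1 meet on the other? Does the axis stretch, and does the angle at C2 give way? Does the thiophene sit still while the pyrazole goes by? What does the passage cost, and does the end lie level with the start? We take the shape first. At the start the twist of one ring against the other is about 85°, at the saddle point 1°, at the end about 80°. The dihedral angle C5-N4-C2-C6 measures 178° in the transition state. On the edge where C5 faces C8, the closest contact at the saddle point is H7···H3 at 1.97 Å. Where N1 passes C6, the nearest approach is N1···C9 at 2.74 Å. The potential stands in for ωB97M-V in def2-TZVPD. N4-C2 moves from 1.41 Å at the start to 1.43 Å at the saddle point and to 1.41 Å at the end. At the start the angle N4-C2-C6 is 126°, at the transition state 121°, at the end 125°. A turn about C6-C9 comes with the motion. Now we turn to the energies. Gas-phase electronic energy is meant, measured from the starting form. Crossing the saddle point takes a 14.1 kcal/mol barrier. The barrier rests on a single initial conformer. The end lies at 0.1 kcal/mol against the start, which counts as level. Only this passage was computed, not the one that brings C5 past C6.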